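Reading the drawing: `Clc1ccc([N:6]=[N+:5]=[N-:9])cc1.FC(F)(F)C[C:8]#[CH:1]>>FC(F)(F)C[c:8]1[n:9][n:5][n:6](-c2ccc(Cl)cc2)[cH:1]1`. In the azide, N6 carries the chlorophenyl ring, with the chlorine para to it, N5 is the central nitrogen and N9 is the free end. In the alkyne, C1 carries a hydrogen and C8 carries the methylene of the trifluoroethyl arm. N6-C1 and N9-C8 are the new bonds. The product has a five-membered ring of three nitrogens and two carbons.

The step drawn here, read from left to right, is a 1,3-dipolar cycloaddition of an azide to an alkyne.

The forecaster reasoned that neither partner was strongly activated. It thought the chlorine on the ring would lower the azide orbitals slightly. The forecaster expected the trifluoroethyl arm to lower the alkyne orbitals a little. It reasoned that the azide would have to bend and the linear alkyne would have to distort before the bonds could form. The forecaster concluded that neither orbital gap would be small, so these groups should ease the barrier only a little. For the reaction energy, the forecaster reasoned that two pi bonds would be traded for two new sigma bonds. It expected the closed ring to bring extra stabilisation, so the step should release a great deal of energy.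

One convention for these notes: energies are given in electronic energy at ωB97M-V/def2-TZVP//B3LYP-D3(BJ)/def2-SVP in the gas phase and a barrier is counted from the separated molecules, unless something else is named. The calculation finds a barrier that comes to 19.2 kcal/mol in electronic energy above the separated molecules at ωB97M-V/def2-TZVP//B3LYP-D3(BJ)/def2-SVP in the gas phase. The blind forecast of 25.0 kcal/mol for the barrier in electronic energy above the separated molecules at ωB97M-V/def2-TZVP//B3LYP-D3(BJ)/def2-SVP in the gas phase lies 5.8 kcal/mol over the calculated value.

Now through the kinds of energy, same saddle point each time. Zero-point energy is the first correction, and with it comes a barrier that comes to 19.6 kcal/mol in electronic energy with zero-point energy above the separated molecules at ωB97M-V/def2-TZVP//B3LYP-D3(BJ)/def2-SVP in the gas phase. Enthalpy brings a barrier that comes to 19.5 kcal/mol in enthalpy above the separated molecules at ωB97M-V/def2-TZVP//B3LYP-D3(BJ)/def2-SVP in the gas phase.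

The next kind is the activation quantity that enters a rate: the saddle point minus the starting point, with all thermal and entropic terms counted.

The harmonic treatment brings a barrier that comes to 31.2 kcal/mol in free energy (harmonic, 1 atm) above the separated molecules at ωB97M-V/def2-TZVP//B3LYP-D3(BJ)/def2-SVP in the gas phase. Treating the low modes after Grimme brings a barrier that comes to 33.0 kcal/mol in free energy (low modes after Grimme, 1 atm) above the separated molecules at ωB97M-V/def2-TZVP//B3LYP-D3(BJ)/def2-SVP in the gas phase. Then the standard state: the harmonic treatment has a barrier that comes to 29.3 kcal/mol in free energy (harmonic, 1 M) above the separated molecules at ωB97M-V/def2-TZVP//B3LYP-D3(BJ)/def2-SVP in the gas phase. The low modes after Grimme have a barrier that comes to 31.2 kcal/mol in free energy (low modes after Grimme, 1 M) above the separated molecules at ωB97M-V/def2-TZVP//B3LYP-D3(BJ)/def2-SVP in the gas phase.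

So far every count began at the separated molecules. The two partners can also sit together as a complex, the minimum at the reactant end of the path. Counted from there, the saddle point has a barrier that comes to 23.6 kcal/mol in electronic energy above the complex of the two partners at ωB97M-V/def2-TZVP//B3LYP-D3(BJ)/def2-SVP in the gas phase. With the same zero, the harmonic treatment has a barrier that comes to 24.9 kcal/mol in free energy (harmonic, 1 M) above the complex of the two partners at ωB97M-V/def2-TZVP//B3LYP-D3(BJ)/def2-SVP in the gas phase.

Next, the distance between the two zeros. Counted from the complex of the two partners the barrier in electronic energy at B3LYP-D3(BJ)/def2-SVP in the gas phase is 6.2 kcal/mol higher than counted from the separated molecules. The depth of the complex is no sharp number here: in a double-zeta basis close partners borrow each other's basis functions, and that lowers both the complex and the transition state by a few kcal/mol against the separated molecules.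

Last, where the step leads. The path has a reaction energy of -69.3 kcal/mol in electronic energy between the minima at the two ends of the path at ωB97M-V/def2-TZVP//B3LYP-D3(BJ)/def2-SVP in the gas phase. The step shows a reaction energy of -67.3 kcal/mol in electronic energy between the minima at the two ends of the path at B3LYP-D3(BJ)/def2-SVP in the gas phase. The calculation gives a reaction energy of -73.7 kcal/mol in electronic energy between the separate, relaxed molecules of the two sides at ωB97M-V/def2-TZVP//B3LYP-D3(BJ)/def2-SVP in the gas phase. The blind forecast of -57.0 kcal/mol for the reaction energy in electronic energy between the separate, relaxed molecules of the two sides at ωB97M-V/def2-TZVP//B3LYP-D3(BJ)/def2-SVP in the gas phase lies 16.7 kcal/mol over the calculated value.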